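Notes to self on the cycloaddition of `CC(C)[C:2]#[N+:5][O-:1]` with `CO/[CH:4]=[CH:9]/C`. Start from what is drawn. C2 carries an isopropyl group and is triply bonded to N5, which bears the formal positive charge; O1 sits at the end of that unit with the formal negative charge. In the alkene, C4 carries the methoxy group and C9 carries a methyl group, and the two substituents are trans across the double bond. The product `CO[C@@H:4]1[O:1][N:5]=[C:2](C(C)C)[C@H:9]1C` has a five-membered ring as drawn. To get there, C2-C9 forms and O1-C4 forms. C2-N5 drops to a double bond, and C9-C4 drops to a single bond. The oxygen end of the dipole lands on the methoxy-bearing carbon, the carbon end on the methyl-bearing one. At the saddle point the reacting atoms form a ring of five atoms.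

Open questions for these notes: how high is the barrier, what does the reaction energy come to, and what does each of the other levels give on the same set of optimised geometries?

Convention for everything below: the level is B3LYP-D3(BJ)/def2-SVP in the gas phase and the energies are given in electronic energy, unless something else is named; a barrier is counted from the separated molecules. At the geometry's own level the step has a barrier of 8.0 kcal/mol in electronic energy above the separated molecules at B3LYP-D3(BJ)/def2-SVP in the gas phase. Alongside it stands a reaction energy in electronic energy between the separate, relaxed molecules of the two sides at B3LYP-D3(BJ)/def2-SVP in the gas phase that comes to -46.5 kcal/mol.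

Now the other levels, one name after another, with nothing reoptimised. Taking the related name to begin with, I get a barrier of 14.2 kcal/mol in electronic energy above the separated molecules at B3LYP/6-31G(d)//B3LYP-D3(BJ)/def2-SVP in the gas phase. Against the home level, going from B3LYP-D3(BJ)/def2-SVP to B3LYP/6-31G(d)//B3LYP-D3(BJ)/def2-SVP, in electronic energy in the gas phase, raises the barrier, counted from the separated molecules, by 6.1 kcal/mol. With the same basis set name, the computed value is a barrier of 12.6 kcal/mol in electronic energy above the separated molecules at M06-2X/6-31G(d)//B3LYP-D3(BJ)/def2-SVP in the gas phase, and going from B3LYP-D3(BJ)/def2-SVP to M06-2X/6-31G(d)//B3LYP-D3(BJ)/def2-SVP, in electronic energy in the gas phase, raises the barrier, counted from the separated molecules, by 4.5 kcal/mol. Next in the list comes a barrier of 11.1 kcal/mol in electronic energy above the separated molecules at PBE0-D3(BJ)/def2-TZVP//B3LYP-D3(BJ)/def2-SVP in the gas phase. Here going from B3LYP-D3(BJ)/def2-SVP to PBE0-D3(BJ)/def2-TZVP//B3LYP-D3(BJ)/def2-SVP, in electronic energy in the gas phase, raises the barrier, counted from the separated molecules, by 3.0 kcal/mol. Two entries remain that share a name up to the basis set. For one of them, going from B3LYP-D3(BJ)/def2-SVP to ωB97X-D/def2-SVP//B3LYP-D3(BJ)/def2-SVP, in electronic energy in the gas phase, raises the barrier, counted from the separated molecules, by 4.0 kcal/mol. For the other, going from B3LYP-D3(BJ)/def2-SVP to ωB97X-D/6-311+G(d,p)//B3LYP-D3(BJ)/def2-SVP, in electronic energy in the gas phase, raises the barrier, counted from the separated molecules, by 4.7 kcal/mol. Outside that comparison, ωB97M-V/def2-TZVP, which benchmarks usually find more accurate, gives this step a reaction energy of -53.6 kcal/mol on the same geometries. ωB97M-V/def2-TZVP also gives this step a barrier of 13.0 kcal/mol, though it may overshoot there.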